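`C[O:5][CH:3](C)/[CH:7]=[C:6](\C)N`

Bonds before anything else. C6-O5 forms. C3-O5 breaks. That is the whole move of the methoxy group: its oxygen O5 leaves C3 and lands on C6.

I start from `C[O:5][CH:3](C)/[CH:7]=[C:6](\C)N`. O5 sits on C3, which also carries a methyl group and a hydrogen. C3 is joined to C7, and C7 is double-bonded to C6. C6 carries a methyl group and the amino group. I want to reach `C[O:5][C:6](C)(N)/[CH:7]=[CH:3]/C`. There O5 is on C6, beside the methyl and the amino group, and the double bond stands between C7 and C3. So the carbon skeleton keeps its chain. C6-C7 drops to a single bond. C3-C7 rises to a double bond. The oxygen walks from one end of the three-carbon unit to the other.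

Now the shape of the saddle point. The reacting atoms are O5, C3, C7 and C6. At the transition state they form a ring of four atoms. I commit to that picture and go on.

Now the bookkeeping. The saddle point and the minima on both sides were optimised at B3LYP-D3(BJ)/def2-SVP. Every other level is a single point on those geometries. What do I want to know? How high is the barrier at the geometry's own level? What do the other levels give for this same saddle point? By how much does each differ from the home value, and in which direction? And what is the reaction energy?

One convention before any energy: energies are given in electronic energy at B3LYP-D3(BJ)/def2-SVP in the gas phase, unless something else is named, and a barrier is counted from the minimum at the reactant end of the path.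

Barriers come next. In the calculation, with the saddle point and the minima on both sides kept as optimised at B3LYP-D3(BJ)/def2-SVP, the barrier in electronic energy above the minimum at the reactant end of the path in the gas phase comes to 48.0 kcal/mol at B3LYP-D3(BJ)/def2-SVP, 48.2 kcal/mol at B3LYP/def2-SVP, 56.8 kcal/mol at M06-2X/def2-TZVP and 53.0 kcal/mol at ωB97M-V/def2-TZVP.

Next the two ends of the path. Reactant and product hold the same groups, only rearranged. At the home level I find a reaction energy of -0.3 kcal/mol in electronic energy between the minima at the two ends of the path at B3LYP-D3(BJ)/def2-SVP in the gas phase. With the dispersion term left out the calculation has a reaction energy of -0.1 kcal/mol in electronic energy between the minima at the two ends of the path at B3LYP/def2-SVP//B3LYP-D3(BJ)/def2-SVP in the gas phase. The third level yields a reaction energy of -0.8 kcal/mol in electronic energy between the minima at the two ends of the path at M06-2X/def2-TZVP//B3LYP-D3(BJ)/def2-SVP in the gas phase. The fourth comes to a reaction energy of -1.0 kcal/mol in electronic energy between the minima at the two ends of the path at ωB97M-V/def2-TZVP//B3LYP-D3(BJ)/def2-SVP in the gas phase.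

Now the shifts of the barrier, in the same order of levels. On the dispersion term: at B3LYP-D3(BJ)/def2-SVP, in electronic energy, the D3(BJ) dispersion term moves the barrier, counted from the minimum at the reactant end of the path, by 0.2 kcal/mol, which counts as about the same. Then the next level: set against B3LYP-D3(BJ)/def2-SVP, M06-2X/def2-TZVP//B3LYP-D3(BJ)/def2-SVP raises the barrier, counted from the minimum at the reactant end of the path, by 8.8 kcal/mol, both in electronic energy in the gas phase. And the last one: set against B3LYP-D3(BJ)/def2-SVP, ωB97M-V/def2-TZVP//B3LYP-D3(BJ)/def2-SVP raises the barrier, counted from the minimum at the reactant end of the path, by 5.0 kcal/mol, both in electronic energy in the gas phase.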